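What sits on the reacting atoms in `COc1ccccc1[N+:6](=[CH2:5])[CH-:2]/[CH:3]=[CH:9]/C>>COc1ccccc1[N:6]1[CH2:5][C@@H:9](C)[CH:3]=[CH:2]1`: N6 carries a phenyl ring with a methoxy group ortho to the nitrogen, and C9 carries a methyl group. As drawn, from left to right, this step is a 1,5-electrocyclisation of a C-vinyl azomethine ylide. The reactant is neutral overall but is drawn with two formal charges, plus on N6 and minus on C2. N6 is bonded to three atoms: the ring carbon of the aryl group, C5 through a double bond and C2 through a single bond. C5 is a bare methylene end with two hydrogens. C2 holds one hydrogen and links to C3, which also holds one hydrogen and is double-bonded to C9. C9 has one hydrogen beside its methyl group. In the step, C5-C9 forms. N6-C5 drops to a single bond, C3-C9 drops to a single bond, and C2-C3 rises to a double bond. The product is a five-membered ring of N6, C5, C9, C3 and C2, drawn with no formal charges. C9 is a stereocentre in the product, drawn as one enantiomer. Nothing was optimised in a solvent model: the gas-phase geometries are kept, and the energy in such a model is computed on them as they are; as its zero a barrier has the reactant at its lowest located minimum; the level is B3LYP-D3(BJ)/def2-SVP throughout, and the kind of energy is electronic. The barrier of this step is 9.9 kcal/mol in a conductor-like polarizable continuum model of acetonitrile, 9.4 kcal/mol in the SMD (solvation model based on density) continuum model of acetonitrile; the shift with the change of model is -0.5 kcal/mol. Looking at all 169 counted steps of this class, the barrier shifts by a median of -0.5 kcal/mol, in eight of ten steps by -0.6 kcal/mol to -0.3 kcal/mol; this step is one of the counted; it lies within that span. Where a further step of this class comes in, the barrier in the SMD model of acetonitrile is estimated as the one in the conductor-like model of acetonitrile less 0.5 kcal/mol; the margin on that is 0.2 kcal/mol, the span's greatest distance from the median; no error of a continuum model is in that margin, only the spread of the shift. For the step at hand, 9.9 kcal/mol less 0.5 kcal/mol gives 9.4 kcal/mol, the very value computed in the SMD model of acetonitrile, to the tenth; the barrier in the conductor-like model of acetonitrile, left as it is, lies 0.5 kcal/mol from the value computed in the SMD model of acetonitrile.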